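The question: how does the step `CC(=O)OC[CH:9]=[O+:2][BH3-:8]>>CC(=O)OC[CH2:9][O:2][BH2:8]` run from the reactant end of its path to the product end, and how high is its barrier?

At the reactant end stands `CC(=O)OC[CH:9]=[O+:2][BH3-:8]`. C9 is a carbonyl carbon: it carries one hydrogen and a methylene group whose oxygen belongs to the ester group, and it is drawn double-bonded to O2. O2 bears a formal positive charge and is also bonded to B8. B8 bears a formal negative charge and holds three hydrogens, one of which is H8.

At the product end stands `CC(=O)OC[CH2:9][O:2][BH2:8]`. There the former H8 sits on C9, which now holds two hydrogens; O2 is joined by single bonds to C9 and to B8, and B8 keeps its other two hydrogens. This side of the drawing carries no formal charges.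

H8-C9 forms and B8-H8 breaks. C9-O2 drops to a single bond in the same step. B8-O2 is drawn single on both sides. The ester group, with its methyl group and two oxygens, is drawn alike on both sides, and the methylene carbon beside C9 keeps its two hydrogens. C9 and B8 are both bonded to O2, so H8 moves between two neighbours of the same atom.

The step drawn here, read from left to right, is a hydride shift from boron to carbon in the Lewis adduct of a borane and a carbonyl compound. The path runs in one stage.

For the numbers along the path, what follows is electronic energy at B3LYP-D3(BJ)/def2-SVP in the gas phase wherever nothing else is named, with each barrier counted from the minimum at the reactant end of the path. For the bonds, bond orders are Wiberg bond orders in the IAO basis and charges are IAO charges.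

The atoms to watch are H8, B8 and C9. At 2% of the stretch of the path in which the bonds change the electronic energy at B3LYP-D3(BJ)/def2-SVP in the gas phase is 14.4 kcal/mol above the minimum at the reactant end of the path, with H8-C9 at 2.15 Å (bond order 0.04), B8-H8 at 1.24 Å (0.91).

Where does the transition state lie? The transition state comes at 13% of the stretch of the path in which the bonds change. Judged by how far the bond changes have come at the transition state, 11% on average (under 40% early, over 60% late), the transition state is early; the per cent of the stretch says where it lies on the way, which is another measure.

How high does that transition state stand? The climb comes out as a 14.7 kcal/mol barrier in electronic energy above the minimum at the reactant end of the path at B3LYP-D3(BJ)/def2-SVP in the gas phase. Beside it stands a 12.8 kcal/mol barrier in electronic energy above the minimum at the reactant end of the path at ωB97M-V/def2-TZVP//B3LYP-D3(BJ)/def2-SVP in the gas phase.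

On the product side of the transition state, the bonds to look at are H8-C9 and B8-H8 again. At 77% of the stretch of the path in which the bonds change the electronic energy at B3LYP-D3(BJ)/def2-SVP in the gas phase is 12.3 kcal/mol below the minimum at the reactant end of the path, with H8-C9 at 1.13 Å (bond order 0.80), B8-H8 at 1.78 Å (0.10). The point at 77% of that stretch is not the path's end: its energy stands 27.9 kcal/mol above the minimum at the product end of the path. The step has a -40.2 kcal/mol reaction energy in electronic energy between the minima at the two ends of the path at B3LYP-D3(BJ)/def2-SVP in the gas phase.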